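The bonds we have to make, in `C/[CH:2]=[CH:6]/[CH:5]=[O:4].CCO[CH:3]=[C:1](C)C>>CCO[C@@H:3]1[O:4][CH:5]=[CH:6][C@@H:2](C)[C:1]1(C)C`, are C2-C1 and O4-C3. No drawn bond is cut outright, and the remaining changes lie in bonds that are already there. Let us walk round the board: C2-C6 drops to a single bond, C5-O4 drops to a single bond and C1-C3 drops to a single bond, while C6-C5 rises to a double bond. Reading the product as drawn, we count six ring atoms, O4, C5, C6, C2, C1 and C3, with the ethoxy group on C3, a methyl group on C2 and two methyl groups on C1.

As drawn, from left to right, this step is a hetero-Diels-Alder reaction of a heterodiene with an alkene.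

We take the saddle point and the minima on both sides as optimised at B3LYP-D3(BJ)/def2-SVP, and every other level on our board is a single point on those geometries. At the saddle point the reacting atoms form a ring of six atoms, and the shape is exo.

Two questions are open. How high is the barrier at the geometry's own level, and how far does that number differ at each of the other levels? We ask the same of the reaction energy.

For what comes next, the level is B3LYP-D3(BJ)/def2-SVP in the gas phase, the energies are given in electronic energy and a barrier is counted from the separated molecules, unless something else is named. The saddle point stands at a barrier of 14.6 kcal/mol at B3LYP-D3(BJ)/def2-SVP in the gas phase, in electronic energy, above the separated molecules. Between the two sides of the reaction, the calculation finds a -30.7 kcal/mol reaction energy at B3LYP-D3(BJ)/def2-SVP in the gas phase, in electronic energy, between the separate, relaxed molecules of the two sides.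

Now we write a new name on the board, M06-2X/6-311+G(d,p). Here the saddle point carries a barrier of 19.0 kcal/mol at M06-2X/6-311+G(d,p)//B3LYP-D3(BJ)/def2-SVP in the gas phase, in electronic energy, above the separated molecules. For the two sides, we read a -34.8 kcal/mol reaction energy at M06-2X/6-311+G(d,p)//B3LYP-D3(BJ)/def2-SVP in the gas phase, in electronic energy, between the separate, relaxed molecules of the two sides. Set against B3LYP-D3(BJ)/def2-SVP, M06-2X/6-311+G(d,p)//B3LYP-D3(BJ)/def2-SVP raises the barrier, counted from the separated molecules, by 4.4 kcal/mol; both barriers are in electronic energy in the gas phase.

We turn next to PBE0-D3(BJ)/def2-SVP, which keeps the basis set of the geometry's own level. What stands at the saddle point now is a barrier of 13.2 kcal/mol at PBE0-D3(BJ)/def2-SVP//B3LYP-D3(BJ)/def2-SVP in the gas phase, in electronic energy, above the separated molecules. The two sides of the reaction come with a -39.2 kcal/mol reaction energy at PBE0-D3(BJ)/def2-SVP//B3LYP-D3(BJ)/def2-SVP in the gas phase, in electronic energy, between the separate, relaxed molecules of the two sides. Set against B3LYP-D3(BJ)/def2-SVP, PBE0-D3(BJ)/def2-SVP//B3LYP-D3(BJ)/def2-SVP lowers the barrier, counted from the separated molecules, by 1.4 kcal/mol; both barriers are in electronic energy in the gas phase.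

One level remains on our list, and what happens when we change only the basis set? At PBE0-D3(BJ)/def2-TZVP we have a barrier of 17.5 kcal/mol at PBE0-D3(BJ)/def2-TZVP//B3LYP-D3(BJ)/def2-SVP in the gas phase, in electronic energy, above the separated molecules. Across the reaction, the same single points carry a -32.7 kcal/mol reaction energy at PBE0-D3(BJ)/def2-TZVP//B3LYP-D3(BJ)/def2-SVP in the gas phase, in electronic energy, between the separate, relaxed molecules of the two sides. Set against B3LYP-D3(BJ)/def2-SVP, PBE0-D3(BJ)/def2-TZVP//B3LYP-D3(BJ)/def2-SVP raises the barrier, counted from the separated molecules, by 2.9 kcal/mol; both barriers are in electronic energy in the gas phase.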